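`CC[C:4]#[N+:9][CH2-:2].COc1ccc([C:7]#[CH:6])cc1>>CC[C:4]1=[N:9][CH2:2][CH:6]=[C:7]1c1ccc(OC)cc1`

`CC[C:4]#[N+:9][CH2-:2].O=[N+]([O-])c1ccc([C:7]#[CH:6])cc1>>CC[C:4]1=[N:9][CH2:2][CH:6]=[C:7]1c1ccc([N+](=O)[O-])cc1`

One class holds both reactions shown: taken from left to right as drawn, either one is a 1,3-dipolar cycloaddition of a nitrile ylide to an alkyne.

The single change between the two structures: the phenyl ring on C7 carries a methoxy group in the 4-methoxyphenyl member and a nitro group in the 4-nitrophenyl member.

Left-hand side, for both members: two molecules. One is the ylide. Its methylene end, C2, bears the formal negative charge and is bonded to N9, which bears the formal positive charge and is triple-bonded to C4; C4 carries an ethyl group. The other is the alkyne, with C6 as its terminal carbon, triple-bonded to C7.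

Right-hand side: one molecule, holding a five-membered ring. Going round, the ring runs C4, N9, C2, C6, C7 and back to C4.

C4-C7 forms and C2-C6 forms: two new bonds. No link between two atoms is gone. C7-C6 drops to a double bond. The ylide's carbon-nitrogen triple bond is a double bond on the right-hand side, and the formal charges on C2 and N9 are gone.

The group that differs is the substituted phenyl group, and it sits directly on C7, an atom whose bonds change: on an alkyne carbon on the left-hand side, on a ring carbon on the right-hand side. The methoxy or nitro group sits further off, on both sides, on the phenyl carbon opposite the one bonded to C7.

Structures are not part of the comparison: reactants and products are the gas-phase ones in both media; what is compared throughout is the electronic reaction energy at B3LYP-D3(BJ)/def2-SVP; which member has the lower, that is the more negative, reaction energy is said only for differences above 1.0 kcal/mol; either member's reaction energy is a difference between the separate, relaxed molecules of the two sides: right-hand side less left-hand side.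

The 4-methoxyphenyl member has a reaction energy of -91.7 kcal/mol in the gas phase, the 4-nitrophenyl member one of -92.7 kcal/mol; with a difference of 1.0 kcal/mol no lower member is named.

The reaction energies in a conductor-like polarizable continuum model of acetonitrile are -90.5 kcal/mol (the 4-methoxyphenyl member) and -92.3 kcal/mol (the 4-nitrophenyl member): a difference of 1.8 kcal/mol, and the 4-nitrophenyl member lies lower.

Run the 4-nitrophenyl member's reaction forwards and the 4-methoxyphenyl member's backwards, on paper: the energy of that exchange is the 4-nitrophenyl member's reaction energy less the 4-methoxyphenyl member's.

The step from the gas phase to the conductor-like model of acetonitrile changes the reaction energy of the 4-methoxyphenyl member by +1.2 kcal/mol and that of the 4-nitrophenyl member by +0.4 kcal/mol; the difference reads -1.0 kcal/mol in the gas phase and -1.8 kcal/mol in the conductor-like model of acetonitrile and so changes by 0.8 kcal/mol.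

From 187 reactions of this class 175 pairs were formed and counted: this change of medium shifts a reaction energy by 1.0 kcal/mol and the difference within a pair by 0.3 kcal/mol, median sizes; in eight pairs out of ten the difference changes by at most 0.6 kcal/mol; ranking is possible in the gas phase for 99 pairs: in the conductor-like model of acetonitrile the ranking comes out the same in 87, opposite in none, too close to call in 12; the pairs counted for the class include this pair.

For one more pair from the class, take the difference in the conductor-like model of acetonitrile to be its value in the gas phase: within 0.6 kcal/mol of that value eight times out of ten; in 87 of the 99 ranked pairs the lower member stays the same; for a single reaction energy the median shift is 1.0 kcal/mol: at least twice a difference's 0.3 kcal/mol; the 0.6 kcal/mol reflects how the differences scatter, not how accurate the continuum model is.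

For this pair the rule is off by 0.8 kcal/mol, a miss outside the 0.6 kcal/mol that covers eight pairs in ten; in the gas phase no lower member can be named, while in the conductor-like model of acetonitrile the 4-nitrophenyl member lies lower.

How often such an estimate holds was counted on some computed cases of the class; for further cases it may hold less often.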